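For the step `CC(=O)Oc1ccc[c:4](-[c:5]2[n:8][o:2][c:3](=O)[o:6]2)c1>>CC(=O)Oc1ccc[c:4]([N:8]=[C:5]=[O:6])c1.O=[C:3]=[O:2]`, what does it take to form C4-N8 and to break C4-C5, N8-O2 and C3-O6?

The step drawn here, read from left to right, is a loss of carbon dioxide from a dioxazolone to an isocyanate (the Lossen type).

The reactant `CC(=O)Oc1ccc[c:4](-[c:5]2[n:8][o:2][c:3](=O)[o:6]2)c1` is a benzene ring bearing two substituents in a meta relation: an acetoxy group and a five-membered dioxazolone ring. The benzene carbon C4 carries that ring through its ring carbon C5, which is also bound to the ring oxygen O6. The other ring oxygen, O2, is bound to the ring nitrogen N8. C3 stands between O2 and O6 and bears a carbonyl oxygen outside the ring. None of these reacting atoms carries a hydrogen.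

The product side holds two separate molecules. One is the isocyanate `CC(=O)Oc1ccc[c:4]([N:8]=[C:5]=[O:6])c1`, in which the benzene carbon C4 carries N8 by a new single bond, and N8, C5 and O6 stand in a row joined by double bonds. The other is carbon dioxide, `O=[C:3]=[O:2]`, built from C3, O2 and the carbonyl oxygen of the reactant. With N8-O2 broken and C3-O6 broken, the heterocycle is open at two places, and its atoms part into two fragments: N8, C5 and O6 in one, O2 and C3 in the other. C5-O6 rises to a double bond, and O2-C3 rises to a double bond.

The level is B3LYP-D3(BJ)/def2-SVP in the gas phase, for geometries and harmonic frequencies too; each reaction energy is the difference between the separate, relaxed molecules of the two sides: what the product side has, less what the reactant side has; throughout this class one molecule becomes two; each species counts as an ideal gas at 1 atm, 298.15 K. The electronic reaction energy of this step, -41.2 kcal/mol, becomes -55.6 kcal/mol in free energy: the correction amounts to -14.4 kcal/mol. -12.9 kcal/mol is the entropy term by itself: splitting one molecule into two trades vibration for translation and rotation; beside the entropy term stands -1.5 kcal/mol of zero-point energy and thermal enthalpy. Across all classes, over 8,144 computed steps in which one molecule becomes two (none larger than 24 non-hydrogen atoms), the median of the corrections is -15.1 kcal/mol and four in five fall between -17.1 kcal/mol and -13.3 kcal/mol; a step of an unknown class can go by this: take 15.1 kcal/mol off its electronic reaction energy, give or take 2.0 kcal/mol. That margin comes from the steps counted, most of which lose a small molecule, and does not hold for every class: many steps that split a molecule take off about 18 kcal/mol. Counting this class alone, 256 steps give a median correction of -14.1 kcal/mol, four in five between -14.6 kcal/mol and -13.7 kcal/mol; the step told here stands inside that range. To estimate the reaction energy in free energy of a further step of this class, take 14.1 kcal/mol off its electronic reaction energy and allow 0.5 kcal/mol, that range's farthest reach from its median; what the margin covers is the correction's spread, not the error of a reaction energy. For this step the count of molecules alone leads to -56.3 kcal/mol, the calculation to -55.6 kcal/mol: a gap of 0.7 kcal/mol, inside the count's margin of 2.0 kcal/mol. Worked with the class's median, -41.2 kcal/mol less 14.1 kcal/mol comes to -55.3 kcal/mol, 0.3 kcal/mol from the computed -55.6 kcal/mol, inside the class's margin of 0.5 kcal/mol; on this step the class's rule is the closer of the two.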